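What stands on the ring as drawn? The step reads `C[C@@H:1]1[C:5](=[O:6])[CH2:9][CH:2]=[C:7]1c1ccc(Cl)cc1>>C/[CH:1]=[C:7](/c1ccc(Cl)cc1)[CH:2]=[CH2:9].[C-:5]#[O+:6]`. On the left is a five-membered ring. C5 is the carbonyl carbon and carries O6. On one side of it lies C1, which bears a methyl group and one hydrogen. On the other side lies C9, a methylene. C1 is bonded to C7, which bears the chlorophenyl group, and C7 is joined by the ring's double bond to C2, which is bonded in turn to C9. As drawn, from left to right, this step is a cheletropic loss of carbon monoxide from a cyclic ketone to a diene.

What has to happen to the bonds? C1-C5 breaks and C9-C5 breaks, so C5 leaves the ring with O6 attached. C1-C7 rises to a double bond, C2-C9 rises to a double bond, and C7-C2 drops to a single bond. C5-O6 is drawn as a double bond on the left and as a triple bond on the right. In the diene the methyl group still sits on C1 and the chlorophenyl group still sits on C7. So much can be read from the drawing, and a sceptic keeps that apart from anything guessed.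

What could be said with no calculation at hand? The forecaster reasoned that two carbon-carbon single bonds breaking in one step would demand a high barrier with no new bond to pay for it. It expected the methyl group on C1 and the aryl group on C7 to lower that barrier a little. To the forecaster the two bonds to C5 were unequal. It reasoned that stretching C1-C5 would put the developing radical or charge character on the more substituted carbon. The allylic system beside the aryl group should then come into play sooner, so C1-C5 should lengthen first. The forecaster argued that the cost would lie in stretching bonds, so the transition state should be late. Both bonds to C5 should be long there already, and the carbon-oxygen bond should be contracting. It concluded that the path should run in two stages through its one transition state. C1-C5 would rupture first, and C9-C5 would then give way.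

Expectations are cheap, and each of these now needs a number. Four questions stand open: how high is the pass, where does it lie, in which sequence do the bonds to C5 go, and does the path have one stage or two?

Every energy needs its terms fixed: unless something else is named, an energy here is an electronic energy at B3LYP-D3(BJ)/def2-SVP in the gas phase, and a barrier is counted from the minimum at the reactant end of the path. For the bonds, by bond order is meant the Wiberg bond order in the IAO basis, by charge the IAO charge.

How do the two bonds to C5 look on the climb? A sceptic asks for lengths and bond orders side by side. In the calculation, 50% into the stretch of the path in which the bonds change, the electronic energy at B3LYP-D3(BJ)/def2-SVP in the gas phase stands at 56.6 kcal/mol above the minimum at the reactant end of the path; C1-C5 is 1.98 Å long (bond order 0.51), C9-C5 is 2.23 Å long (0.37).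

How high is the pass itself? The climb comes out as a barrier of 57.0 kcal/mol in electronic energy above the minimum at the reactant end of the path at B3LYP-D3(BJ)/def2-SVP in the gas phase. Set right beside it stands a barrier of 59.5 kcal/mol in electronic energy above the minimum at the reactant end of the path at ωB97M-V/def2-TZVP//B3LYP-D3(BJ)/def2-SVP in the gas phase. The blind forecast of 46.0 kcal/mol for the barrier in electronic energy above the minimum at the reactant end of the path at B3LYP-D3(BJ)/def2-SVP in the gas phase was 11.0 kcal/mol too low.

Where on the path does that top stand? The transition state lies at 54% of the stretch of the path in which the bonds change. The blind forecast that the transition state would be late does not hold: judged by how far the bond changes have come, the transition state is central.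

Next comes the sharper question. Do C1-C5 and C9-C5 change together or one after the other? One measure is available for each bond. C1-C5 is half changed at 52% of the stretch of the path in which the bonds change, and C9-C5 is half changed at 42% of that stretch. As for the sequence, the blind forecast that C1-C5 would change before C9-C5 along the path has the numbers leaning against it: they put C9-C5 ahead, though not by enough on every measure for a firm call.

Does the path break into separate parts? The forecast that the path would run in two stages does not hold: the path has a single stage.

What is left of the two bonds to C5 beyond the top? In the calculation, 97% into the stretch of the path in which the bonds change, the electronic energy at B3LYP-D3(BJ)/def2-SVP in the gas phase stands at 42.8 kcal/mol above the minimum at the reactant end of the path; C1-C5 is 2.54 Å long (bond order 0.08), C9-C5 is 2.73 Å long (0.05). The point at 97% of that stretch is not the path's end: its energy stands 13.5 kcal/mol above the minimum at the product end of the path. The whole step comes to a reaction energy of 29.3 kcal/mol in electronic energy between the minima at the two ends of the path at B3LYP-D3(BJ)/def2-SVP in the gas phase.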